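`C[CH:8]=[C:3]=O.CC(Cl)=[C:5]=[O:9]`

Notes to self, reading the drawing first. In the first ketene, C8 carries a methyl group and a hydrogen, and its neighbour C3 holds the ketene oxygen. In the second, C5 holds O9, and its other neighbour carries a methyl group and a chlorine. The step as drawn: `C[CH:8]=[C:3]=O.CC(Cl)=[C:5]=[O:9]>>C/C(Cl)=[C:5]1\[C@@H:8](C)[C:3](=O)[O:9]1`. C8-C5 and C3-O9 are new bonds, while C8-C3 and C5-O9 each drop to a single bond. The product has a four-membered ring, with a double bond out of the ring to the carbon that carries chlorine and methyl.

As drawn, from left to right, this step is a [2+2] cycloaddition of two ketenes to a 4-alkylidene beta-lactone (the diketene type).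

The forecaster pictured a polar saddle point with C8 attacking C5. The forecaster reasoned that C3-O9 would lag far behind. The forecaster argued that chlorine should make C5 a better acceptor and so pull the barrier down. It reasoned that the missing solvent should push the barrier up, since separated charge would find no stabilisation. For the reaction energy, the forecaster expected a clearly exothermic step from two cumulated double bonds turning into new single bonds. The forecaster thought that the four-membered ring and the tetrasubstituted alkene bearing chlorine would take back part of that gain.

Now the height of the saddle point. Convention first: what follows is electronic energy at ωB97M-V/def2-TZVP on geometries from B3LYP-D3(BJ)/def2-SVP in the gas phase wherever nothing else is named, with each barrier counted from the separated molecules. The calculation finds a 14.1 kcal/mol barrier in electronic energy above the separated molecules at ωB97M-V/def2-TZVP//B3LYP-D3(BJ)/def2-SVP in the gas phase for this step. The blind forecast of 23.0 kcal/mol for the barrier in electronic energy above the separated molecules at ωB97M-V/def2-TZVP//B3LYP-D3(BJ)/def2-SVP in the gas phase lies 8.9 kcal/mol over the calculated value.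

Now a second starting point for the same saddle point. Here the calculation reports an 18.2 kcal/mol barrier in electronic energy above the complex of the two partners at ωB97M-V/def2-TZVP//B3LYP-D3(BJ)/def2-SVP in the gas phase. The gap between the two zeros gets its own note, at the level of the geometries. Counted from the complex of the two partners the barrier in electronic energy at B3LYP-D3(BJ)/def2-SVP in the gas phase is 6.4 kcal/mol higher than counted from the separated molecules. One caution: in a basis of this size each partner borrows the other's basis functions once the two are close, which lowers the complex and the transition state by a few kcal/mol against the separated molecules (basis-set superposition).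

Now the same geometries at other levels. With the saddle point and the minima on both sides kept as optimised at B3LYP-D3(BJ)/def2-SVP, the barrier in electronic energy above the separated molecules in the gas phase comes to 12.0 kcal/mol at B3LYP-D3(BJ)/def2-SVP, 12.3 kcal/mol at M06-2X/6-31G(d), 15.5 kcal/mol at ωB97X-D/def2-TZVP and 14.1 kcal/mol at ωB97M-V/def2-TZVP. Two of those can be set against the level of the geometries. In electronic energy in the gas phase, the change from B3LYP-D3(BJ)/def2-SVP to M06-2X/6-31G(d)//B3LYP-D3(BJ)/def2-SVP moves the barrier, counted from the separated molecules, by 0.3 kcal/mol, which counts as about the same, and in electronic energy in the gas phase, the change from B3LYP-D3(BJ)/def2-SVP to ωB97X-D/def2-TZVP//B3LYP-D3(BJ)/def2-SVP raises the barrier, counted from the separated molecules, by 3.5 kcal/mol.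

Last among the barriers: two media, two models each. Going from the gas phase to a conductor-like polarizable continuum model of acetonitrile at B3LYP-D3(BJ)/def2-SVP, in electronic energy, lowers the barrier, counted from the separated molecules, by 8.5 kcal/mol, and going from the gas phase to the SMD (solvation model based on density) continuum model of acetonitrile at B3LYP-D3(BJ)/def2-SVP, in electronic energy, lowers the barrier, counted from the separated molecules, by 8.3 kcal/mol. Then the second medium, again with both models. Going from the gas phase to a conductor-like polarizable continuum model of toluene at B3LYP-D3(BJ)/def2-SVP, in electronic energy, lowers the barrier, counted from the separated molecules, by 4.3 kcal/mol, and going from the gas phase to the SMD (solvation model based on density) continuum model of toluene at B3LYP-D3(BJ)/def2-SVP, in electronic energy, lowers the barrier, counted from the separated molecules, by 3.1 kcal/mol.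

That leaves where the step ends up, with the ring closed. The computed result is a -33.8 kcal/mol reaction energy in electronic energy between the minima at the two ends of the path at ωB97M-V/def2-TZVP//B3LYP-D3(BJ)/def2-SVP in the gas phase. Beside it stands a -30.5 kcal/mol reaction energy in electronic energy between the minima at the two ends of the path at B3LYP-D3(BJ)/def2-SVP in the gas phase. The last figure to note is a -37.9 kcal/mol reaction energy in electronic energy between the separate, relaxed molecules of the two sides at ωB97M-V/def2-TZVP//B3LYP-D3(BJ)/def2-SVP in the gas phase. The blind forecast of -25.0 kcal/mol for the reaction energy in electronic energy between the separate, relaxed molecules of the two sides at ωB97M-V/def2-TZVP//B3LYP-D3(BJ)/def2-SVP in the gas phase lies 12.9 kcal/mol over the calculated value.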